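Which bonds have to be made and broken between the named atoms of `c1cc([C@H:9]2[CH:11]=[CH:10][CH2:6][CH:1]=[CH:3]2)co1>>c1cc(-[c:9]2[cH:11][cH:10][cH:6][cH:1][cH:3]2)co1.[H][H]`?

As drawn, from left to right, this step is a loss of dihydrogen from a cyclohexa-1,4-diene to an arene.

One bond forms, H9-H6, between two hydrogens that start on different carbons. Two bonds break, H9-C9 and C6-H6. The other changes all lie inside the six-membered ring: C9-C11, C9-C3, C10-C6 and C6-C1 gain double-bond character, while C11-C10 and C1-C3 drop from drawn double bonds to ring bonds of the arene.

How is the ring of the reactant built? Its six carbons run C9, C11, C10, C6, C1, C3 and back to C9. The two double bonds are C11-C10 and C1-C3. Two saturated carbons separate them: C9 links C11 to C3, and C6 links C10 to C1.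

What sits at the saturated carbons? C9 bears H9 and a furan ring, attached through a ring carbon with no bond to the ring oxygen. That furan ring has five ring atoms, four carbons and the oxygen, and its bonds take no part in the changes named here. C6 is a methylene carbon: it bears H6 and a further hydrogen, which stays. C11, C10, C1 and C3 bear one hydrogen each, and these stay as well.

What comes out? Two molecules leave the step, `[cH:6]1[cH:10][cH:11][c:9](-c2ccoc2)[cH:3][cH:1]1` and dihydrogen, `[H][H]`. New in `[cH:6]1[cH:10][cH:11][c:9](-c2ccoc2)[cH:3][cH:1]1` is the benzene ring, in which C9 bears the furan ring and no hydrogen, and C6 bears one hydrogen.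

Both barriers are electronic energies in the gas phase, counted from the reactant at its lowest located minimum, on geometries from B3LYP-D3(BJ)/def2-SVP. This step's barrier reads 44.2 kcal/mol at B3LYP-D3(BJ)/def2-SVP and 48.2 kcal/mol at ωB97M-V/def2-TZVP, a move by +4.0 kcal/mol. Of its class 73 steps are computed alike: for them that move has a median of +3.6 kcal/mol, and eight of ten lie between +3.2 kcal/mol and +4.0 kcal/mol: this step lies at the upper edge of that span. For a next step of this class computed alike: add the class's median to the barrier at B3LYP-D3(BJ)/def2-SVP and allow for 0.4 kcal/mol: so near the sum came to the barrier at ωB97M-V/def2-TZVP in eight of ten or more of these steps. Held against this step: the sum, 47.8 kcal/mol, lies 0.4 kcal/mol from the barrier at ωB97M-V/def2-TZVP, 48.2 kcal/mol: inside the allowance.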